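I start with what the forecaster had. It had the drawn structures, the bonds that change, the level and the medium. It had nothing from the calculation: no length, no energy, no charge. I look at the same drawing and commit to what it shows.

The reactant is `O=[S:9]1(=O)[CH2:7][CH:6]=[CH:5][C@H:8]1Br`. I count the ring: S9, C7, C6, C5, C8. That makes five atoms. S9 carries two oxygens and sits between C7 and C8. C7 is a methylene end. C8 bears the bromine. C5 and C6 hold the ring double bond. The products are sulfur dioxide and the diene `[CH2:7]=[CH:6]/[CH:5]=[CH:8]\Br`. So C7-S9 and C8-S9 break. C7-C6 and C5-C8 rise to double bonds, and C6-C5 drops to a single bond. That much is settled by the drawing. A length or a height is not.

Now its reasoning, one step at a time. The forecaster reasoned that this was a cheletropic loss of sulfur dioxide. The forecaster argued that the two bonds to sulfur were unequal. Bromine on C8 should stabilise the character building on that carbon as its bond to sulfur stretches. Bromine should also weaken that bond in the reactant. So the forecaster expected C8-S9 to stretch further than C7-S9 at the transition state. Both bonds should still be well extended there. The forecaster reasoned that sulfur must largely withdraw before the new double bonds to C7 and C8 can form. The forecaster inferred a definite length for each bond from this.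

Stretched bonds and an unfinished diene would place the transition state centrally on the path. The forecaster judged that position from those two things alone.

The barrier came last in its reasoning. The forecaster argued that two single bonds must break on the way up. The gain of conjugation and the release of the gas would repay that cost only in part. Bromine should ease the climb slightly. The forecaster concluded with one figure for the barrier in electronic energy.

I turn to the calculation now and take the breaking bonds one at a time. What happens to the bond at the methylene end? The path opens with C7-S9 at 1.84 Å at the reactant end of the path and reaches C7-S9 at 2.31 Å at the transition state. The forecast of 2.30 Å for C7-S9 was 0.01 Å too short, which counts as a hit.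

Next I take the bond at the carbon bearing bromine. The calculation has C8-S9 at 1.87 Å at the reactant end of the path, then C8-S9 at 2.38 Å at the transition state. The forecast of 2.55 Å for C8-S9 was 0.17 Å too long.

Lengths are only one measure, so I want bond orders too. The charges are IAO charges and the bond orders are of Wiberg's kind, in the IAO basis, at B3LYP-D3(BJ)/def2-SVP. The two bonds to sulfur come out as C7-S9 with a bond order of 0.35 at the transition state and C8-S9 with a bond order of 0.31. The carbon chain has C7-C6 with a bond order of 1.37, C5-C8 with a bond order of 1.37 and C6-C5 with a bond order of 1.50. The two breaking bonds have made 55% of their change in bond order on average. As for where the saddle point stands on the path, the blind forecast that the transition state would be central holds: the transition state is central. Along the path the bonds change in one stage.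

I check sulfur at both points as well. The calculation has S9 with a charge of 1.91 e at the reactant end of the path and S9 with a charge of 1.51 e at the transition state.

Now the energies. Energies are given in electronic energy at ωB97M-V/def2-TZVP//B3LYP-D3(BJ)/def2-SVP in the gas phase, unless something else is named, and a barrier is counted from the reactant at its lowest located minimum. The two sides of the reaction differ by a 12.7 kcal/mol reaction energy in electronic energy between the separate, relaxed molecules of the two sides at ωB97M-V/def2-TZVP//B3LYP-D3(BJ)/def2-SVP in the gas phase.

I look at the surrounding medium before the height itself. Going from the gas phase to a conductor-like polarizable continuum model of toluene at B3LYP-D3(BJ)/def2-SVP, in electronic energy, raises the barrier, counted from the reactant at its lowest located minimum, by 1.2 kcal/mol. Going from the gas phase to a conductor-like polarizable continuum model of acetonitrile at B3LYP-D3(BJ)/def2-SVP, in electronic energy, raises the barrier, counted from the reactant at its lowest located minimum, by 2.1 kcal/mol.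

One question remains: how high is the saddle point? With the saddle point and the minima on both sides kept as optimised at B3LYP-D3(BJ)/def2-SVP, the barrier in electronic energy above the reactant at its lowest located minimum in the gas phase comes to 21.7 kcal/mol at B3LYP-D3(BJ)/def2-SVP, 27.6 kcal/mol at B3LYP-D3(BJ)/def2-TZVP, 32.1 kcal/mol at M06-2X/6-31G(d), 36.4 kcal/mol at ωB97X-D/def2-TZVP and 36.3 kcal/mol at ωB97M-V/def2-TZVP. The blind forecast of 36.0 kcal/mol for the barrier in electronic energy above the reactant at its lowest located minimum at ωB97M-V/def2-TZVP//B3LYP-D3(BJ)/def2-SVP in the gas phase was 0.3 kcal/mol too low, which counts as a hit.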